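The forecaster thought first of a shift of the isopropyl group between neighbouring ring atoms. The structures as drawn give the frame for this. The reactant is `C[CH:3](C)[N@@H+:8]1C=C(N)[CH:1]=[C-:2]1`, a five-membered ring in which N8 carries a hydrogen, the isopropyl carbon C3 and a formal positive charge, while the adjacent ring carbon C2 carries a formal negative charge. The product is `C[CH:3](C)[c:2]1[cH:1]c(N)c[nH:8]1`, a neutral ring in which C3 stands on C2 and N8 keeps its hydrogen. Between the two pictures C3-N8 breaks and C3-C2 forms. The three reacting atoms C3, N8 and C2 make up a ring of three atoms at the saddle point.

The forecaster reasoned that the product would lie well below the reactant, since the two opposite charges on neighbouring atoms would be cancelled and the carbanion would be lost. The forecaster pictured the migrating carbon bridging the edge between nitrogen and carbon, with neither bond complete, and it thought that such an arrangement would be costly in itself. Against this cost the forecaster argued that the anionic carbon should be a strong nucleophile, and that the bond from the charged nitrogen to the isopropyl carbon should be weakened from the beginning. A barrier of middling height was therefore expected. The amino group was thought to count for little in the forecaster's view. From the large driving force the forecaster inferred that the transition state should look like the reactant. The breaking bond was expected to be stretched only a little, and the forming bond was expected to remain long. The forecaster concluded that the transition state would be early.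

The geometry comes before the energies. At the saddle point the calculation gives 2.08 Å for C3-N8 and 2.34 Å for C3-C2 at the transition state. For the electronic description of that picture, by bond order is meant the Wiberg bond order in the IAO basis, by charge the IAO charge, at B3LYP-D3(BJ)/def2-SVP on the data set's geometries. The calculation gives C3-N8 with a bond order of 0.39 at the transition state and C3-C2 with a bond order of 0.24. On how far each has come: C3-N8 has made 58% of its change in bond order, and C3-C2 has made 23% of its change in bond order. On the two changing bonds: at the transition state, C3-C2 is less advanced than C3-N8. As one figure for both, on average the two forming and breaking bonds stand at 41% of their change in bond order at the transition state. The two ring bonds at C2 respond as well, and the calculation gives N8-C2 with a bond order of 1.02 and C2-C1 with a bond order of 1.58. The charges on the three reacting atoms are found as 0.02 e on C3, -0.30 e on C2 and -0.13 e on N8.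

The next question is how high the saddle point stands. As a convention for what comes next, energies are given in electronic energy at B3LYP-D3/TZVP in the gas phase, unless something else is named, and a barrier is counted from the reactant as the data set optimised it on its own. The saddle point and the energies, at B3LYP-D3/TZVP, come from the RGD1 data set, which assigned the saddle point to this reaction with a trained classifier and reports no path followed from it at a DFT level; ours, on the data set's geometries, are the bond orders and charges, at B3LYP-D3(BJ)/def2-SVP. The data set lists this step in the opposite direction: the side told here as the reactant is the one that it lists as the product, and the barrier told here is counted from the data set's own energies of the saddle point and of that side. For the shift of the isopropyl group the calculation gives a barrier in electronic energy at B3LYP-D3/TZVP in the gas phase (above the reactant as the data set optimised it on its own) that comes to 26.1 kcal/mol. For the two sides of the step it gives a reaction energy of -71.6 kcal/mol in electronic energy at B3LYP-D3/TZVP in the gas phase (between the molecules of the two sides, each as the data set optimised it on its own). For the back reaction it gives a reverse barrier of 97.7 kcal/mol in electronic energy at B3LYP-D3/TZVP in the gas phase (above the product as the data set optimised it on its own).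

The verdicts can now be taken item by item. On the barrier: the blind forecast of 29.0 kcal/mol for the barrier in electronic energy at B3LYP-D3/TZVP in the gas phase (above the reactant as the data set optimised it on its own) was 2.9 kcal/mol too high. On the breaking bond: the blind forecast of 1.95 Å for C3-N8 at the transition state was 0.13 Å too short, which counts as a hit. On the forming bond: the forecast of 2.15 Å for C3-C2 was 0.19 Å too short. On the position of the saddle point: the blind forecast that the transition state would be early does not hold: this is a central transition state.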